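Start with what sits on the reacting atoms, as the drawing gives it: `COC(=O)[C:2](S(C)(=O)=O)=[N+:5]=[N-:4].c1cc([C:1]#[CH:8])ccn1>>COC(=O)[C@@:2]1(S(C)(=O)=O)[N:5]=[N:4][C:1](c2ccncc2)=[CH:8]1`. The step drawn here, read from left to right, is a 1,3-dipolar cycloaddition of a diazo compound to an alkyne. Which molecule is which? The diazo compound is the one with the chain of C2, N5 and N4, where N5 bears the formal plus charge and N4 the formal minus charge. What does C2 carry? It has a methyl ester group and a methylsulfonyl group, and it has no hydrogen. Its partner is the alkyne, a pyridine ring with the triple bond C1-C8 on the ring carbon opposite the ring nitrogen. C1 is the alkyne carbon joined to that ring, and C8 is the terminal carbon with one hydrogen. Now turn to the product side, where you find one molecule with a new ring of five atoms, made up of C2, N5, N4, C1 and C8. Which bonds are new? C2-C8 forms, joining the diazo carbon to the alkyne carbon with the hydrogen. N4-C1 forms, joining the end nitrogen to the alkyne carbon with the pyridine ring. Which bonds are gone? No link between two atoms is lost outright, but C2-N5 drops to a single bond and C8-C1 drops to a double bond. The formal charges on N5 and N4 are gone from the drawing, and C2 is drawn as a stereocentre. For both reaction energies the reactant side's energy is taken off the product side's: a difference between the separate, relaxed molecules of the two sides; in this class two molecules become one; energies, geometries and harmonic frequencies alike come from B3LYP-D3(BJ)/def2-SVP, gas phase; each species counts as an ideal gas at 1 atm, 298.15 K. In electronic energy the reaction energy is -51.7 kcal/mol, in free energy -34.8 kcal/mol: this step's correction comes to +16.9 kcal/mol. +14.1 kcal/mol is the entropy term by itself: two freely moving molecules have become one, which trades translation and rotation for vibration; the remaining +2.8 kcal/mol of the correction comes from zero-point energy and thermal enthalpy. For the 22,021 computed steps of whatever class in which two molecules become one, the largest with 28 non-hydrogen atoms, the corrections centre on a median of +18.1 kcal/mol, with four in five between +16.1 kcal/mol and +19.7 kcal/mol; so a step of no known class is estimated by its electronic reaction energy plus 18.1 kcal/mol, with 2.0 kcal/mol as the margin. The margin is too narrow for some kinds of joining, though, whose correction is only about 15 kcal/mol. The 479 steps counted for this class have their median correction at +17.6 kcal/mol, and four in five of the corrections lie between +15.8 kcal/mol and +19.3 kcal/mol; this step's own correction lies inside that range. Knowing the class sharpens the estimate: add 17.6 kcal/mol to the electronic reaction energy of a further step to reach the one in free energy, margin 1.8 kcal/mol (how far that range reaches from its median); it is the correction's spread that the margin measures: how accurate the reaction energy is at this level is another matter. Here the rule by the count of molecules yields -33.6 kcal/mol and the calculation -34.8 kcal/mol: a gap of 1.2 kcal/mol, inside that rule's margin of 2.0 kcal/mol. The class's rule on this step: -51.7 kcal/mol plus 17.6 kcal/mol gives -34.1 kcal/mol, 0.7 kcal/mol from the computed -34.8 kcal/mol, inside the class's margin of 1.8 kcal/mol; of the two the class's rule lands nearer.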